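What stands on the reacting atoms in `C/[N+:7]([CH2-:8])=[CH:1]\C#N.C1CC1[CH:3]=[CH2:9]>>C[N:7]1[CH2:8][C@H:3](C2CC2)[CH2:9][C@@H:1]1C#N`?

The ylide `[CH2-:8]/[N+:7](C)=[CH:1]/C#N` has three reacting atoms in a row. N7, at the centre, carries a methyl group and the formal positive charge, and it is bonded to both C8 and C1. C8 is a methylene end with two hydrogens, and it carries the formal negative charge. C1 carries one hydrogen and the cyano group, and it is joined to N7 by the double bond as drawn. The alkene `[CH2:9]=[CH:3]C1CC1` has two reacting atoms. C3 carries one hydrogen and a cyclopropyl group, and C9 is a methylene end with two hydrogens. The cyclopropyl group is a three-membered carbon ring, and it stands directly on the alkene.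

As drawn, from left to right, this step is a 1,3-dipolar cycloaddition of an azomethine ylide to an alkene.

Which new bonds does this make? Two bonds form, both between carbons. C1-C9 forms between the cyano-bearing end of the ylide and the methylene end of the alkene. C8-C3 forms between the methylene end of the ylide and the alkene carbon that holds the cyclopropyl group. In the same step, C9-C3 and N7-C1 each drop to a single bond.

What does the product look like? The product `C[N:7]1[CH2:8][C@H:3](C2CC2)[CH2:9][C@@H:1]1C#N` is a saturated five-membered ring with one nitrogen in it. Walking round that ring, one meets N7, C8, C3, C9 and C1, and then N7 again. The formal charges of the ylide are gone, and the product is drawn as a neutral molecule.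

Where have the groups ended up? The methyl group is still on N7, the cyano group on C1 and the cyclopropyl group on C3, with its three-membered ring intact as drawn. C9, now a ring methylene, stands between C1 and C3, and C8 stands between C3 and N7. C1 and C3 are both drawn as stereocentres, each bearing one hydrogen and its group.

What shape does the step take at its saddle point? The transition state of this step has the endo shape.

Energies are electronic, at B3LYP-D3(BJ)/def2-SVP in the gas phase, counted from the complex of the two partners; how far a bond has come means the share made of its change in Wiberg bond order between the path's two ends. 6.7 kcal/mol up to the saddle point, -45.2 kcal/mol from end to end of the path. At the saddle point C1-C9 measures 2.44 Å (bond order 0.27) and C8-C3 measures 2.32 Å (bond order 0.31).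

On the mean the two forming bonds have come 28% of their way at the saddle point; the 258 steps of its class computed alike show a median of 27%, eight of ten between 20% and 30%: this step lies inside that span. Cut in two at their median reaction energy, -43.0 kcal/mol, these steps part so: the more downhill half has its saddle points at a median of 26%, the other half at 27%: in this class the two halves do not part clearly; this step is of the more downhill half. Its class beside two others computed alike, in the order of their median reaction energies; each gives that median and the median of how far the bonds have come at the saddle points: this step's class, 258 steps: -43.0 kcal/mol, 27%; a ring closure of an alpha-diazoimine to a 1,2,3-triazole, 54 steps: -22.4 kcal/mol, 20%; a [1,5]-sigmatropic shift of a silyl group around a cyclopentadiene ring, 152 steps: +1.4 kcal/mol, 51%. For steps of this kind the more reliable ωB97M-V/def2-TZVP puts the reaction energy about 9 kcal/mol lower than B3LYP-D3(BJ)/def2-SVP does, which would make it about -54 kcal/mol for this step. At ωB97M-V/def2-TZVP the median reaction energy for this step's class would be about -52 kcal/mol in place of -43.0 kcal/mol.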